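What does this step do, what barrier does it have in two kinds of calculation, and what should I allow for on a next step of its class?

Start with the groups at the reacting atoms in the reaction as drawn, `C[c:7]1[n:8][n:1][cH:9][n:2][n:3]1.C[C:4]#[CH:10]>>C[C@@:7]12[N:8]=[N:1][C@@H:9]([N:2]=[N:3]1)[CH:10]=[C:4]2C`: a methyl group sits on C7 and on C4, and a hydrogen sits on C9 and on C10. As drawn, from left to right, this step is a Diels-Alder reaction of an azine with an alkyne. The azine `C[c:7]1[n:8][n:1][cH:9][n:2][n:3]1` is a six-membered ring of four nitrogens and two carbons, with C7 and C9 across the ring from each other; N3 and N8 flank C7, and N1 and N2 flank C9. The alkyne `[CH:10]#[C:4]C` has its triple bond between C4 and C10. Two bonds form: C7-C4 joins the two methyl-bearing carbons, and C9-C10 joins the two carbons that bear hydrogen. In the azine ring, C7-N3, C7-N8, N1-C9 and N2-C9 each drop to a single bond, while N3-N2 and N8-N1 each rise to a double bond. C4-C10, triple in the alkyne, is double in the product. That product is a bicycle: C7 and C9 are bridgeheads joined by three two-atom bridges, and each is now a saturated carbon, C7 with its methyl group and C9 with its hydrogen.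

Both barriers are electronic energies in the gas phase, counted from the separated molecules, on geometries from B3LYP-D3(BJ)/def2-SVP. From B3LYP-D3(BJ)/def2-SVP to B3LYP-D3(BJ)/def2-TZVP this step's barrier goes from 15.3 kcal/mol to 18.0 kcal/mol: by +2.7 kcal/mol. In its class 182 steps are computed alike, median move +3.0 kcal/mol; between +2.5 kcal/mol and +4.0 kcal/mol fall eight of ten moves: this step lies inside that span. For a next step computed alike expect the barrier at B3LYP-D3(BJ)/def2-TZVP within 1.0 kcal/mol of its barrier at B3LYP-D3(BJ)/def2-SVP plus the class's median: eight of ten or more of the counted steps lay inside. If nothing is added, this step's barrier at B3LYP-D3(BJ)/def2-SVP is 2.7 kcal/mol off the one at B3LYP-D3(BJ)/def2-TZVP; the sum comes to 18.3 kcal/mol with the median, 0.3 kcal/mol away: within the allowance. This step is itself among the 182 steps counted.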